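Notes to self on a pair of methane-loss steps. Start from the drawings. The 2-hydroxyethyl member is `OCC[C@@H:4]([O:2][CH3:1])[CH3:7]`, the hydroxymethyl member is `OC[C@@H:4]([O:2][CH3:1])[CH3:7]`. In both, C4 carries a methyl group (C7), a methoxy group through O2, one hydrogen, and a chain that ends in a hydroxyl group. The only thing that varies is that chain: two methylene units in one member, a single methylene unit in the other. The chain sits directly on C4, an atom that gives up a bond. The hydroxyl oxygen itself is one atom closer to C4 in the hydroxymethyl member.

The step as drawn for the 2-hydroxyethyl member: `OCC[C@@H:4]([O:2][CH3:1])[CH3:7]>>OCC[CH:4]=[O+:2][CH2-:1].[CH4:7]`. H1 leaves C1 and goes to C7. C1-H1 breaks, C7-H1 forms, C4-C7 breaks, and methane departs. The reacting atoms C1, O2, C4, C7 and H1 close a ring of five atoms at the transition state. What is left behind is drawn with a positive formal charge on O2 and a negative one on C1.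

Questions before any numbers. How high is the climb for a step that ends in a charge-separated fragment? Does moving the hydroxyl group one carbon closer to C4 change it? How far has each bond come at the saddle point?

For the energies, what follows is electronic energy at ωB97M-V/def2-TZVP on geometries from B3LYP-D3(BJ)/def2-SVP in the gas phase wherever nothing else is named, with each barrier counted from the minimum at the reactant end of the path. At this level the barrier for the hydroxymethyl member, 98.5 kcal/mol, and that for the 2-hydroxyethyl member, 97.7 kcal/mol, are about the same. Put as a difference between the two, the barrier of the 2-hydroxyethyl member and that of the hydroxymethyl member lie 0.8 kcal/mol apart, which counts as about the same.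

Now the transition states, and for that the bond orders are of Wiberg's kind, in the IAO basis, at B3LYP-D3(BJ)/def2-SVP. The varied chain stands on C4. C4-C7 is the bond to ask about at the start. The calculation gives that C4-C7 has made 66% of its change in bond order at the transition state of the 2-hydroxyethyl member, and C4-C7 has made 66% of its change in bond order at the transition state of the hydroxymethyl member. Next the hydrogen transfer: at the transition state of the 2-hydroxyethyl member, C1-H1 and C7-H1 are about equally far along. Setting the two side by side, the two members are about the same in the mean share of their change in bond order that the three forming and breaking bonds have made, the share of its change in bond order that C7-H1 has made, the share of its change in bond order that C1-H1 has made, the share of its change in bond order that C4-C7 has made and the synchronicity, all at the transition state. As for where the saddle point lies along the path, the transition state is central in both members.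

Where does the step end? At this level the reaction energy in electronic energy between the minima at the two ends of the path at ωB97M-V/def2-TZVP//B3LYP-D3(BJ)/def2-SVP in the gas phase for the hydroxymethyl member, 77.3 kcal/mol, and that for the 2-hydroxyethyl member, 77.5 kcal/mol, are about the same.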